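Before you think about anything else, look at what sits on each reacting atom. In `Fc1cc(F)cc([C:5]#[N+:2][S-:3])c1` the carbon C5 carries the difluorophenyl ring and is joined to N2, and N2 carries S3 at the end of the chain. In `FC(F)(F)[C:7]#[CH:9]` the two alkyne carbons carry different things: C7 bears the trifluoromethyl group, and C9 bears a hydrogen.

So what can happen when these two molecules meet? C5 and S3 are the two ends that can take up new bonds, and C7 and C9 are the two carbons that can receive them. Either product is a five-membered ring with nitrogen and sulfur side by side. Two orientations lead there, and you can write both down at once. One is `Fc1cc(F)cc([C:5]#[N+:2][S-:3])c1.FC(F)(F)[C:7]#[CH:9]>>Fc1cc(F)cc(-[c:5]2[n:2][s:3][cH:9][c:7]2C(F)(F)F)c1`, where C5-C7 forms and S3-C9 forms. The carbon with the trifluoromethyl group ends up bonded to the carbon with the aryl ring, and we call this the substituted carbon at carbon path. The other is `Fc1cc(F)cc([C:5]#[N+:2][S-:3])c1.FC(F)(F)[C:7]#[CH:9]>>Fc1cc(F)cc(-[c:5]2[n:2][s:3][c:7](C(F)(F)F)[cH:9]2)c1`, where C5-C9 forms and S3-C7 forms. The carbon with the trifluoromethyl group now ends up bonded to sulfur, and we call this the substituted carbon at sulfur path. The same four atoms take part in both, and the pairing is what differs.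

Which pairing should come out ahead? Here is how the forecaster reasoned from the structures alone. The forecaster reasoned that the dominant interaction would be between the filled orbital of the dipole and the empty orbital of the alkyne. The forecaster thought that the filled orbital would be concentrated on S3 and away from C5. The forecaster assumed that the trifluoromethyl group would polarize the empty orbital toward C9. Matching the large coefficients should put S3 on C9 and C5 on C7. The forecaster judged that keeping the trifluoromethyl group away from the difluorophenyl ring would speak for the substituted carbon at sulfur path. The forecaster expected that the orbital argument would win. The forecaster expected that the substituted carbon at carbon path would have the lower barrier, and it guessed how wide the gap would be.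

For what comes next, the level is ωB97M-V/def2-TZVP//B3LYP-D3(BJ)/def2-SVP in the gas phase and the energies are given in electronic energy, unless something else is named; a barrier is counted from the separated molecules. The blind forecast that the substituted carbon at carbon path would have the lower barrier holds: the barrier in electronic energy above the separated molecules at ωB97M-V/def2-TZVP//B3LYP-D3(BJ)/def2-SVP in the gas phase on the substituted carbon at sulfur path, 7.8 kcal/mol, is higher than that on the substituted carbon at carbon path, 6.6 kcal/mol. On the size of the gap, the blind forecast of 1.5 kcal/mol for the gap by which the substituted carbon at carbon path would lie below the other, both barriers taken in electronic energy above the separated molecules at ωB97M-V/def2-TZVP//B3LYP-D3(BJ)/def2-SVP in the gas phase, came out 0.3 kcal/mol too large, which counts as a hit.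

Now set the two paths beside each other in the calculation: the barrier in electronic energy above the separated molecules at ωB97M-V/def2-TZVP//B3LYP-D3(BJ)/def2-SVP in the gas phase of the substituted carbon at sulfur path lies 1.2 kcal/mol above that of the substituted carbon at carbon path. The substituted carbon at carbon path is favoured over the substituted carbon at sulfur path, of the paths computed.

You may ask about the two products next. Comparing them, the calculation finds that the reaction energy in electronic energy between the separate, relaxed molecules of the two sides at ωB97M-V/def2-TZVP//B3LYP-D3(BJ)/def2-SVP in the gas phase on the substituted carbon at carbon path, -93.1 kcal/mol, and that on the substituted carbon at sulfur path, -92.6 kcal/mol, are about the same.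

Now walk up to the two transition states and ask how far the new bonds have come. One definition comes in here: by bond order is meant the Wiberg bond order in the IAO basis, by charge the IAO charge, at B3LYP-D3(BJ)/def2-SVP. The transition state is early in both paths.

What of the pair C5-C7 and S3-C9? C5-C7 has covered 16% of the way to its product bond order at the transition state of the substituted carbon at carbon path, and S3-C9 has covered 21% of the way to its product bond order. And the pair C5-C9 and S3-C7? C5-C9 has covered 17% of the way to its product bond order at the transition state of the substituted carbon at sulfur path, and S3-C7 has covered 17% of the way to its product bond order. S3-C7 and C5-C9 are about equally far along at the transition state of the substituted carbon at sulfur path.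

Next, look at the atoms that came from the first molecule, C5 and S3: the two paths are about the same in the charge on C5 and the charge on S3, all at the transition state. Where should your eye go now? To the alkyne carbons C7 and C9, each seen on both paths. The calculation has C7 with a charge of -0.16 e at the transition state of the substituted carbon at carbon path and C9 with a charge of -0.15 e. Beside them stand C9 with a charge of -0.19 e at the transition state of the substituted carbon at sulfur path and C7 with a charge of -0.10 e.

One question remains: how do the barriers look at the level used for the geometries? The barrier in electronic energy above the separated molecules at B3LYP-D3(BJ)/def2-SVP in the gas phase on the substituted carbon at carbon path, 3.3 kcal/mol, is lower than that on the substituted carbon at sulfur path, 4.4 kcal/mol.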